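I start with the drawings. The first reaction is `C[C:4](C)([NH:10][CH:11]=O)[CH3:12]>>C[C:4](C)=[NH:10].O=[CH:11][CH3:12]`. The second reaction is `C[CH:5](C)[CH2:8][NH:1][CH2:2]C(=O)O>>C[CH2:5]C.[O-]/C(O)=[CH:2]/[NH+:1]=[CH2:8]`. Which barrier stands the higher, that of the formamide splitting into an imine and acetaldehyde or that of the amino acid shedding propane, and how does the gap between them move on the way from electronic energy to free energy?

I take the formamide atom by atom. The molecule carries a tert-butyl group on a nitrogen, and that nitrogen carries a formyl group. C4 is the central carbon of the tert-butyl group. It bears three methyl groups and N10. C12 is one of those methyl carbons, and the other two stay unlabelled. N10 carries a hydrogen and joins C4 to C11. C11 is the formyl carbon, with its own hydrogen and a double bond to oxygen.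

Now I read off the changes. C12-C11 forms. C4-C12 breaks. N10-C11 breaks. C4-N10 rises to a double bond. The methyl group of C12 moves from C4 to C11, and N10 parts from C11. The reacting atoms C4, N10, C11 and C12 form a ring of four atoms at the transition state. At the end C4 and N10 stand in an imine, with the two unlabelled methyl groups still on C4 and the hydrogen still on N10. C11 and C12 stand in acetaldehyde, and the oxygen and the hydrogen of C11 are still in place. The hydrogens sit on the methyl groups, on N10 and on C11, and each stays where it is drawn. All four changing bonds join carbon or nitrogen atoms. That settles the formamide.

I turn to the amino acid. The molecule is a glycine with an isobutyl group on its nitrogen. C5 is the branching carbon of the isobutyl group, and it bears two methyl groups and C8. C8 is a methylene carbon between C5 and N1. N1 carries a hydrogen and joins C8 to C2. C2 is the carbon next to the acid group, and H2 is the named hydrogen on it.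

Again I list the changes. C5-H2 forms. C5-C8 breaks. C2-H2 breaks. C8-N1 rises to a double bond. H2 moves from C2 to C5, and C5 parts from C8. The reacting atoms C5, C8, N1, C2 and H2 form a ring of five atoms at the transition state. At the start no atom bears a formal charge. At the end C5 stands in propane, with the former H2 on it beside its two methyl groups and its own hydrogen. Beside propane stands a chain with two formal charges. C8 is a methylene end doubly bonded to N1. N1 bears the positive charge and keeps its hydrogen. C2 is doubly bonded to the carbon of the former acid group. That carbon bears a hydroxyl group and an oxygen with the negative charge.

Now I lay the drawings next to each other. Both start with a branched alkyl group on a nitrogen that carries a hydrogen. Both lose a carbon-carbon bond in that alkyl group. Both end with a new double bond to that nitrogen. The differences are plain too. The first reaction starts from a formyl group on the nitrogen, the second from an acid group on the neighbouring carbon. In the formamide a methyl group travels. In the amino acid H2 travels. The first reaction ends in neutral products, the second in propane and the charged chain.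

Reading the two drawings in one view, I note that one or more of the bonds that form or break in the second reaction end at a hydrogen atom, in the first reaction none does; both start from one molecule and end as more than one; the two are paired because their electronic barriers lie within 5.0 kcal/mol, their heavy atoms within three, they share no molecule and are not of one class.

The level is ωB97M-V/def2-TZVP on geometries from B3LYP-D3(BJ)/def2-SVP in the gas phase throughout; each barrier is counted from the minimum at the reactant end of the path. A frequency calculation at B3LYP-D3(BJ)/def2-SVP gives the zero-point and thermal terms; the temperature is 298.15 K.

The first reaction's barrier in kcal/mol: electronic energy 94.5; with zero-point energy 91.4; enthalpy 91.3; free energy (harmonic, 1 atm) 92.2; free energy (low modes after Grimme, 1 M) 91.7. From electronic energy to free energy, the second reaction's barrier in kcal/mol reads 93.3 (electronic energy), 87.6 (zero-point energy added), 88.0 (enthalpy), 87.6 (free energy, harmonic, 1 atm), 87.5 (free energy, low modes after Grimme, 1 M).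

From 1 atm to 1 M neither free-energy barrier moves: in each reaction one species becomes one saddle point. What is left of the last step once the standard state is set aside, -0.5 in the first reaction and -0.1 kcal/mol in the second, is the low modes' treatment after Grimme.

In electronic energy the first reaction's barrier is the higher by 1.2 kcal/mol, in free energy (low modes after Grimme, 1 M) by 4.2 kcal/mol: the gap has grown by 3.0 kcal/mol. Zero-point energy changes the first reaction's barrier less the second's by +2.6, the step to enthalpy by -0.5, the step to free energy by +1.3 and the last step by -0.4 kcal/mol; a plus raises the first reaction's barrier against the second's. No other step moves the gap as far as zero-point energy does; that step leads in 81 of every 100 pairs of this kind (a hydrogen at the changing bonds in one reaction alone; both from one molecule to more than one) chosen as this one is, computed alike, in which one step leads at all. With zero-point energy the second reaction's barrier changes by -5.7 and the first reaction's by -3.1 kcal/mol: the lower step is the second reaction's.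

Back in the drawing of the amino acid, C2-H2 sits on the carbon that stands between N1 and the acid group.

The drawings show eleven bonds to hydrogen at the start of the first reaction and thirteen at the start of the second. Above 2,500 cm-1 the first reaction has eleven modes in the reactant and eleven at the saddle point, the second thirteen and twelve; in both the first count equals the number of bonds to hydrogen atoms; C2-H2, the one bond to hydrogen that breaks in the second reaction, stands beside one such mode that is missing at its saddle point; the first reaction has no bond to hydrogen that breaks and keeps every such mode. The first reaction's zero-point step has -0.1 from the modes above 2,500 cm-1 and -3.0 kcal/mol from all other modes together, the second's -3.6 and -2.1 kcal/mol: the part of the modes above 2,500 cm-1 is the lower in the second reaction. In this pair, as in 82 of 100 of its kind, the lower zero-point step is that of the reaction with a hydrogen among the atoms whose bonds form or break; here every pair of the kind is counted, whichever step leads, and only the two zero-point steps are compared. The modes above 2,500 cm-1 are the stretches of the bonds to hydrogen; in the second reaction the hydrogen whose bond breaks has no such stretch at the saddle point, and that stretch's zero-point energy comes off the barrier; all other modes together close again 0.9 kcal/mol of the gap of 3.5 kcal/mol that the modes above 2,500 cm-1 put between the two zero-point steps.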